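`O=[C:6]1[CH2:7][C:2]1(O)O`

A: Four atoms make up the ring of reacting atoms at the saddle point: C2, C6, C7 and H7. The starting molecule is `O=[C:6]1[CH2:7][C:2]1(O)O`, a three-membered carbon ring in which C6 is the carbonyl carbon, C7 bears H7, and C2 bears two hydroxyl groups.

B: And the other end of the path?

A: `O=[C:6]=[CH:7][CH:2](O)O`. H7 goes from one carbon to its neighbour: C7-H7 breaks and C2-H7 forms. In the same step C2-C6 breaks, so the carbon ring opens. C7-C6 rises to a double bond, and C6 ends up doubly bonded to both oxygen and C7.

B: So C2 keeps both hydroxyl groups and picks up a hydrogen. Where were the structures optimised?

A: The saddle point and the minima on both sides of it were optimised at B3LYP-D3(BJ)/def2-SVP. Every other level is a single point on those geometries.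

B: Then the open questions are these. How high is the barrier for this hydrogen shift with ring opening? And how far does the number depend on the level that is named beside it?

A: One convention before any energy: energies are given in electronic energy at B3LYP-D3(BJ)/def2-SVP in the gas phase, unless something else is named, and a barrier is counted from the minimum at the reactant end of the path.

B: Begin with the shifts. What does the dispersion term contribute?

A: For this saddle point, at B3LYP-D3(BJ)/def2-SVP, in electronic energy, the D3(BJ) dispersion term moves the barrier, counted from the minimum at the reactant end of the path, by 0.4 kcal/mol, which counts as about the same.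

B: And the level with the other functional and the triple-zeta basis set?

A: There, set against B3LYP-D3(BJ)/def2-SVP, ωB97M-V/def2-TZVP//B3LYP-D3(BJ)/def2-SVP moves the barrier, counted from the minimum at the reactant end of the path, by 0.8 kcal/mol, which counts as about the same, both in electronic energy in the gas phase.

B: Now the barriers themselves, in one line.

A: For this step, on the geometries optimised at B3LYP-D3(BJ)/def2-SVP, the saddle point's and those of the minima on both sides, the barrier in electronic energy above the minimum at the reactant end of the path in the gas phase comes to 58.5 kcal/mol at B3LYP-D3(BJ)/def2-SVP, 59.0 kcal/mol at B3LYP/def2-SVP and 57.8 kcal/mol at ωB97M-V/def2-TZVP.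

B: What about the energy between the two minima, starting at the geometry's own level?

A: The ring opening comes out with a -25.4 kcal/mol reaction energy in electronic energy between the minima at the two ends of the path at B3LYP-D3(BJ)/def2-SVP in the gas phase.

B: With the dispersion term left out?

A: The single points give a -25.3 kcal/mol reaction energy in electronic energy between the minima at the two ends of the path at B3LYP/def2-SVP//B3LYP-D3(BJ)/def2-SVP in the gas phase.

B: And the third level?

A: The same pair of minima yields a -25.9 kcal/mol reaction energy in electronic energy between the minima at the two ends of the path at ωB97M-V/def2-TZVP//B3LYP-D3(BJ)/def2-SVP in the gas phase.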